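Look at the groups on and next to the reacting atoms in the step as drawn: `CO[C:6](C)=[C:5]=O.COC(=O)[CH:4]=[O:3]>>COC(=O)[C@H:4]1[C@:6](C)(OC)[C:5](=O)[O:3]1`. As drawn, from left to right, this step is a [2+2] cycloaddition of a ketene with a carbonyl compound to a beta-lactone.

What sits on C6 in the ketene on the left? You find a methoxy group and a methyl group, and C6 is joined by a double bond to C5, which carries a double-bonded oxygen of its own. And the partner? It is an aldehyde: C4 bears one hydrogen and a methyl ester group, and it is joined by a double bond to O3. Now read the right-hand side. The product is one molecule, and it holds a four-membered ring of three carbons and one oxygen. Which bonds are new? C6-C4 forms between the ketene carbon that bears the methoxy group and the aldehyde carbon, and C5-O3 forms between the ketene's carbonyl carbon and the aldehyde oxygen. Which double bonds are gone? C6-C5 drops to a single bond, and C4-O3 drops to a single bond. In the product, C4 and C6 are both stereocentres, each drawn with a defined configuration.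

A reaction energy is the difference between the separate, relaxed molecules of the two sides; electronic energies in the gas phase are used throughout; both levels are run on one set of geometries, from B3LYP-D3(BJ)/def2-SVP. The reaction energy of this step is -46.8 kcal/mol at B3LYP-D3(BJ)/def2-SVP, -40.4 kcal/mol at B3LYP-D3(BJ)/def2-TZVP; that is a shift of +6.4 kcal/mol. Among the 383 steps counted for this class, the shift has its median at +6.3 kcal/mol; +5.4 kcal/mol to +7.4 kcal/mol holds eight of ten; this step, one of those counted, lies inside that span. With a further step of this class in hand, add 6.3 kcal/mol to the value at B3LYP-D3(BJ)/def2-SVP, and the result estimates that step's reaction energy at B3LYP-D3(BJ)/def2-TZVP, usually to within 1.1 kcal/mol (how far that span reaches from its median); that margin is on the change of level alone. Applied to this step, the rule turns -46.8 kcal/mol into -40.5 kcal/mol (plus 6.3 kcal/mol), where B3LYP-D3(BJ)/def2-TZVP gives -40.4 kcal/mol; the two values lie 0.1 kcal/mol apart, inside the margin.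

How often such an estimate holds was counted on some computed cases of the class; for further cases it may hold less often.

With the geometries unchanged, a better level, ωB97M-V/def2-TZVP, gives this step a reaction energy of -48.2 kcal/mol.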